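In the step `C[C@@:7]12[N:1]=[N:6][C@@H:10]([N:4]=[N:3]1)[C:5](C)=[C:2]2Br>>C[c:7]1[n:1][n:6][cH:10][c:5](C)[c:2]1Br.[N:4]#[N:3]`, what is each molecule, and which bonds between the labelled atoms are gone or new on the product side?

As drawn, from left to right, this step is a retro-Diels-Alder loss of dinitrogen from the bicyclic adduct of an azine and an alkyne.

C7 carries a methyl group and C10 a hydrogen; next to C7 stands C2 with its bromine, and next to C10 stands C5 with a methyl group. The reactant `C[C:5]1=[C:2](Br)[C@:7]2(C)[N:1]=[N:6][C@H:10]1[N:4]=[N:3]2` has C7 and C10 as bridgeheads, each with four neighbours, and three bridges join them: N1 and N6, N3 and N4, C2 and C5, each pair linked by a double bond. The carbon-nitrogen bonds C7-N3 and N4-C10 break. Atoms N3 and N4 make up the product `N#N`, dinitrogen, in which their double bond of the adduct is a triple bond. No pair of atoms gains a new bond in this step. The other product, `C[c:5]1[cH:10][n:6][n:1][c:7](C)[c:2]1Br`, is a pyridazine whose ring runs C7, N1, N6, C10, C5, C2, and C7 and C10 each have three neighbours in it. C7-N1, C10-N6, C7-C2 and C10-C5, single bonds in the adduct, gain double-bond character in this ring. N6-N1, a double bond in the adduct, is a ring bond of the pyridazine.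

Electronic energies in the gas phase are used throughout; both levels are run on one set of geometries, from B3LYP-D3(BJ)/def2-SVP; by reaction energy is meant the difference between the separate, relaxed molecules of the two sides.

This step's reaction energy reads -60.9 kcal/mol at B3LYP-D3(BJ)/def2-SVP and -65.0 kcal/mol at B3LYP-D3(BJ)/def2-TZVP: a shift of -4.1 kcal/mol.

Among the 44 steps counted for this class, the same change of level shifts the reaction energy by -4.2 kcal/mol in the median, by -4.5 kcal/mol to -4.0 kcal/mol in eight of ten; among those counted, this step lies inside that span.

With a further step of this class in hand, the estimate of the reaction energy at B3LYP-D3(BJ)/def2-TZVP is the value at B3LYP-D3(BJ)/def2-SVP less 4.2 kcal/mol, give or take 0.3 kcal/mol, that span's farthest reach from its median; such a margin covers the move from one level to the other and says nothing of the error left at the second.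

On this step: -60.9 kcal/mol less 4.2 kcal/mol gives -65.1 kcal/mol; at B3LYP-D3(BJ)/def2-TZVP the calculation gives -65.0 kcal/mol, 0.1 kcal/mol away, inside the margin.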